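`C=CC[N:5]=[N+:2]=[N-:1].COC(=O)O[CH:7]=[C:4](C)C`

I read the groups first. C7 carries the carbonate oxygen and one hydrogen. C4 carries two methyl groups. N5 carries the allyl group, and N1 is the terminal azide nitrogen. I write the step out: `C=CC[N:5]=[N+:2]=[N-:1].COC(=O)O[CH:7]=[C:4](C)C>>C=CC[N:5]1[N:2]=[N:1][C@@H:7](OC(=O)OC)[C:4]1(C)C`.

The step drawn here, read from left to right, is a 1,3-dipolar cycloaddition of an azide to an alkene.

I commit to the bonds. N5-C4 and N1-C7 form, and a ring of five atoms closes. C4-C7 drops to a single bond, and N5-N2 drops to a single bond.

What should the climb cost? The forecaster reasoned that the filled orbital of the alkene should meet the empty orbital of the azide. It reasoned that the oxygen on C7 should push density onto C4. The forecaster judged N1 on C7 and N5 on C4 to be the less matched sense. It expected the two methyl groups on C4 to add to the barrier. The forecaster thought the carbonate a weaker donor than a simple ether because the carbonyl ties up its lone pair. The forecaster concluded that all this should push the barrier up.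

For the reaction energy, the forecaster reasoned that two pi bonds becoming two sigma bonds should release energy. It expected the new quaternary carbon in the ring and the lost enol carbonate conjugation to trim that release. It expected eclipsing between the methyl groups and the allyl group to trim it further.

Now I need a number. Here the level is ωB97M-V/def2-TZVP//B3LYP-D3(BJ)/def2-SVP in the gas phase, energies are told in electronic energy and a barrier is measured from the separated molecules, save where something else is named. The calculation gives a barrier of 21.7 kcal/mol at ωB97M-V/def2-TZVP//B3LYP-D3(BJ)/def2-SVP in the gas phase, in electronic energy, above the separated molecules. The blind forecast of 26.0 kcal/mol for the barrier in electronic energy above the separated molecules at ωB97M-V/def2-TZVP//B3LYP-D3(BJ)/def2-SVP in the gas phase came out 4.3 kcal/mol too high.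

I move through the kinds of energy in order. Zero-point energy comes next, with a barrier of 22.6 kcal/mol at ωB97M-V/def2-TZVP//B3LYP-D3(BJ)/def2-SVP in the gas phase, in electronic energy with zero-point energy, above the separated molecules. Enthalpy brings a barrier of 21.9 kcal/mol at ωB97M-V/def2-TZVP//B3LYP-D3(BJ)/def2-SVP in the gas phase, in enthalpy, above the separated molecules.

The free energy of activation is the gap in Gibbs free energy between the saddle point and the separated molecules.

I start that with a barrier of 36.6 kcal/mol at ωB97M-V/def2-TZVP//B3LYP-D3(BJ)/def2-SVP in the gas phase, in free energy (harmonic, 1 atm), above the separated molecules. Treating the low modes differently yields a barrier of 37.0 kcal/mol at ωB97M-V/def2-TZVP//B3LYP-D3(BJ)/def2-SVP in the gas phase, in free energy (low modes after Grimme, 1 atm), above the separated molecules. Changing the standard state yields a barrier of 34.7 kcal/mol at ωB97M-V/def2-TZVP//B3LYP-D3(BJ)/def2-SVP in the gas phase, in free energy (harmonic, 1 M), above the separated molecules. With both changes I write down a barrier of 35.1 kcal/mol at ωB97M-V/def2-TZVP//B3LYP-D3(BJ)/def2-SVP in the gas phase, in free energy (low modes after Grimme, 1 M), above the separated molecules.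

Now I keep the geometries and swap the method. With the saddle point and the minima on both sides kept as optimised at B3LYP-D3(BJ)/def2-SVP, the barrier in electronic energy above the separated molecules in the gas phase comes to 14.6 kcal/mol at B3LYP-D3(BJ)/def2-SVP, 14.3 kcal/mol at B3LYP-D3(BJ)/6-31G(d), 24.5 kcal/mol at M06-2X/def2-TZVP, 18.8 kcal/mol at ωB97X-D/def2-SVP and 21.7 kcal/mol at ωB97M-V/def2-TZVP.

I take the shifts in turn. Swapping the basis alone: in electronic energy in the gas phase, the change from B3LYP-D3(BJ)/def2-SVP to B3LYP-D3(BJ)/6-31G(d)//B3LYP-D3(BJ)/def2-SVP moves the barrier, counted from the separated molecules, by 0.3 kcal/mol: the two values count as about the same. Swapping the functional: in electronic energy in the gas phase, the change from B3LYP-D3(BJ)/def2-SVP to ωB97X-D/def2-SVP//B3LYP-D3(BJ)/def2-SVP raises the barrier, counted from the separated molecules, by 4.2 kcal/mol. And the remaining method: in electronic energy in the gas phase, the change from B3LYP-D3(BJ)/def2-SVP to M06-2X/def2-TZVP//B3LYP-D3(BJ)/def2-SVP raises the barrier, counted from the separated molecules, by 9.9 kcal/mol.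

Where does the step lead? The path has a reaction energy of -26.0 kcal/mol at ωB97M-V/def2-TZVP//B3LYP-D3(BJ)/def2-SVP in the gas phase, in electronic energy, between the minima at the two ends of the path. The geometry's method has a reaction energy of -20.2 kcal/mol at B3LYP-D3(BJ)/def2-SVP in the gas phase, in electronic energy, between the minima at the two ends of the path. I also record a reaction energy of -31.8 kcal/mol at ωB97M-V/def2-TZVP//B3LYP-D3(BJ)/def2-SVP in the gas phase, in electronic energy, between the separate, relaxed molecules of the two sides. The blind forecast of -21.0 kcal/mol for the reaction energy in electronic energy between the separate, relaxed molecules of the two sides at ωB97M-V/def2-TZVP//B3LYP-D3(BJ)/def2-SVP in the gas phase came out 10.8 kcal/mol too high.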